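`Fc1cccc(/[C:4]([CH3:3])=[CH:9]/[CH:6]=[O:8])c1`

Look first at what hangs on the chain. C4 carries the methyl carbon C3, with H3 among its hydrogens, and a benzene ring with a fluorine meta to the chain. C4 is also double-bonded to C9, which bears one hydrogen and links on to C6, the aldehyde carbon. O8 is the aldehyde oxygen. The step as drawn is `Fc1cccc(/[C:4]([CH3:3])=[CH:9]/[CH:6]=[O:8])c1>>Fc1cccc([C:4](=[CH2:3])/[CH:9]=[CH:6]\[OH:8])c1`. As drawn, from left to right, this step is a [1,5] sigmatropic shift of hydrogen from a methyl group, cis to the carbonyl group, to the oxygen of an enone or enal, giving a dienol. Reading the two sides, H3-C3 breaks and H3-O8 forms. C3-C4 rises to a double bond, and C9-C6 rises to a double bond. C4-C9 drops to a single bond, and C6-O8 drops to a single bond.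

From these structures the forecaster pictured a single cyclic transition state, with H3 between carbon and oxygen. It reasoned that the path would run in one stage. The forecaster judged that breaking the methyl carbon-hydrogen bond would be costly. It expected the carbonyl oxygen to ease the shift a little as a good acceptor for the hydrogen. The forecaster argued that the dienol should be less stable than the aldehyde, which should make the step endothermic. The transition state should then be late and resemble the product. H3-C3 should change before H3-O8, with H3-O8 following closely in the same motion. The forecaster inferred a barrier from the costly cleavage and the helpful oxygen.

Now to the path itself. What follows is electronic energy at B3LYP-D3(BJ)/def2-SVP in the gas phase, with each barrier counted from the minimum at the reactant end of the path, wherever nothing else is named. The charges are IAO charges and the bond orders are of Wiberg's kind, in the IAO basis. How many stages does the path have? The blind forecast that the path would run in one stage holds: the path has a single stage.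

Where does the transition state lie? The transition state lies at 42% of the stretch of the path in which the bonds change. The bonds to look at there are H3-O8 and H3-C3: at 42% of the stretch of the path in which the bonds change, the electronic energy at B3LYP-D3(BJ)/def2-SVP in the gas phase is 26.3 kcal/mol above the minimum at the reactant end of the path, with H3-O8 at 1.24 Å (bond order 0.42), H3-C3 at 1.40 Å (0.43). Do these two bonds change together or one after the other? H3-C3 and H3-O8 are about equally far along at the transition state. Over the stretch as a whole, H3-C3 is half changed at 40% of the stretch of the path in which the bonds change. For the new bond, H3-O8 is half changed at 42% of that stretch. On the sequence of the two, the blind forecast that H3-C3 would change before H3-O8 along the path stays open: the calculation does not settle it. The blind forecast that the transition state would be late does not hold: at the transition state the two forming and breaking bonds stand, on average, at 53% of their change in bond order; under 40% counts as early and over 60% as late, so it is central; the per cent of the stretch measures something else, the place on the way.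

How high is the climb to the saddle? The calculation gives a barrier of 28.1 kcal/mol at ωB97M-V/def2-TZVP//B3LYP-D3(BJ)/def2-SVP in the gas phase, in electronic energy, above the minimum at the reactant end of the path. Along the path itself the climb comes to a barrier of 26.3 kcal/mol at B3LYP-D3(BJ)/def2-SVP in the gas phase, in electronic energy, above the minimum at the reactant end of the path. The blind forecast of 33.0 kcal/mol for the barrier in electronic energy above the minimum at the reactant end of the path at B3LYP-D3(BJ)/def2-SVP in the gas phase was 6.7 kcal/mol too high.

On the other side of the saddle, the atoms to watch are H3, C3 and O8: at 74% of the stretch of the path in which the bonds change, the electronic energy at B3LYP-D3(BJ)/def2-SVP in the gas phase is 16.9 kcal/mol above the minimum at the reactant end of the path, with H3-O8 at 0.99 Å (bond order 0.73), H3-C3 at 1.75 Å (0.11). The path goes on beyond the point at 74% of that stretch: the energy there is still 7.0 kcal/mol above the minimum at the product end of the path. The whole step has a 9.9 kcal/mol reaction energy at B3LYP-D3(BJ)/def2-SVP in the gas phase, in electronic energy, between the minima at the two ends of the path.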